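`C[C:3]1(C)[C:2](=O)[O:4][C@@H:9]1c1ccccc1F`

In the reaction as drawn, two methyl groups sit on C3, a hydrogen and an aryl group sit on C9, and C2 carries a carbonyl oxygen beside the ring oxygen O4: `C[C:3]1(C)[C:2](=O)[O:4][C@@H:9]1c1ccccc1F>>C[C:3](C)=[CH:9]c1ccccc1F.O=[C:2]=[O:4]`. The step drawn here, read from left to right, is a loss of carbon dioxide from a beta-lactone ([2+2] cycloreversion to an alkene). The reactant is built on a four-membered ring of C2, C3, C9 and O4, whose ring bonds are C3-C2, O4-C2, C9-O4 and C3-C9. C3 is a quaternary carbon: its four neighbours are the two methyl carbons, C2 and C9. C2 is the carbonyl carbon of the ring, bonded to C3, to O4 and, by a double bond, to an unlabelled oxygen outside the ring. O4 links C2 to C9. C9 is a stereocentre, bonded to C3, O4, its hydrogen and the aryl group. That aryl group is a benzene ring with a fluorine atom on the carbon adjacent to the one attached to C9. No atom on either side of the reaction carries a formal charge. The bonds to the methyl groups, the hydrogen, the aryl group and the carbonyl oxygen are absent from the bonds that change. Two bonds break, C3-C2 and C9-O4. C3-C9 rises to a double bond in the alkene `C[C:3](C)=[CH:9]c1ccccc1F`, where C3 now bears the two methyl groups and C9 bears its hydrogen and the aryl group. O4-C2 also rises to a double bond, and C2 now bears O4 and the carbonyl oxygen in `O=C=O`. The stereocentre at C9 is gone from the alkene. C3 bears two identical methyl groups, so the double bond has no cis and trans forms. On geometries from B3LYP-D3(BJ)/def2-SVP throughout: electronic energies in the gas phase, with barriers from the reactant at its lowest located minimum. At B3LYP/def2-SVP this step's barrier is 38.9 kcal/mol, at B3LYP-D3(BJ)/def2-SVP 38.5 kcal/mol: a move by -0.4 kcal/mol. In its class, 166 steps computed alike, the same change comes to -0.8 kcal/mol in the median and to between -1.3 kcal/mol and -0.5 kcal/mol in eight of ten: this step lies over the upper end of that span. What to allow for on a next step of this class computed alike: 0.5 kcal/mol around the barrier at B3LYP/def2-SVP with the class's median added, as in eight of ten or more of these steps. For this step the sum is 38.1 kcal/mol and the barrier at B3LYP-D3(BJ)/def2-SVP 38.5 kcal/mol: 0.4 kcal/mol apart, within the allowance.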